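`Br[C:7]#[N+:1][O-:3].FC(F)(F)[CH:8]=[O:5]`

Exam question: how far along its path does the saddle point of this step lie, and where does that place the step among the steps of its class?

The two bonds that form are C7-O5 and O3-C8, in the reaction as drawn: `Br[C:7]#[N+:1][O-:3].FC(F)(F)[CH:8]=[O:5]>>FC(F)(F)[C@H:8]1[O:3][N:1]=[C:7](Br)[O:5]1`. Alongside them, C7-N1 drops to a double bond and O5-C8 drops to a single bond. Between N1 and O3 the drawing shows one single bond on both sides of the arrow.

The left partner is bromonitrile oxide, `[O-:3][N+:1]#[C:7]Br`. Its atoms C7, N1 and O3 make a chain of three atoms: C7 is triple-bonded to N1, N1 is joined to O3, N1 carries a formal positive charge and O3 a formal negative charge. The other partner is trifluoroacetaldehyde, `[O:5]=[CH:8]C(F)(F)F`, in which C8 is double-bonded to O5. The product is `FC(F)(F)[C@H:8]1[O:3][N:1]=[C:7](Br)[O:5]1`, a ring of five atoms that runs from C8 through O3, N1, C7 and O5 back to C8, and it carries no formal charges. As drawn, from left to right, this step is a 1,3-dipolar cycloaddition of a nitrile oxide to a carbonyl group.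

Each end of the chain meets one end of the carbonyl group: C7 pairs with O5 and O3 pairs with C8. No atom leaves, and every atom of both partners stands in the product.

Now the groups at the reacting atoms. C7 bears a bromine atom, and it keeps that atom in the product, where C7 has three neighbours: the bromine atom, N1 and O5. C8 bears one hydrogen and a trifluoromethyl group, and it keeps both. In the product C8 has four different neighbours, the hydrogen, the trifluoromethyl group, O3 and O5, and it is drawn as a stereocentre. The three fluorine atoms sit on the carbon next to C8. N1, O3 and O5 bear no groups outside the reacting atoms.

At the saddle point C7, N1, O3, C8 and O5 form a ring of five atoms. How far have C7-O5 and O3-C8 come at that point on the path?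

At B3LYP-D3(BJ)/def2-SVP in the gas phase: electronic energies, counted from the complex of the two partners; a bond's progress is the share made of its change in Wiberg bond order between the path's two ends. The barrier comes to 11.9 kcal/mol, the reaction energy to -32.8 kcal/mol. The saddle point in numbers: C7-O5 2.03 Å (bond order 0.27) and O3-C8 2.04 Å (bond order 0.33). There the two forming bonds have come 29% of their way on the mean; in its class, 50 steps computed alike, the median is 30% and eight of ten lie between 27% and 31%: this step lies inside that span. Up to a reaction energy of -28.4 kcal/mol, their median, these steps make up the more downhill half, with saddle points at a median of 29%; the other half at 31%: in this class the bonds have come less far at the saddle points of the more downhill steps; this step is of the more downhill half. Beside two other classes computed alike, from the most downhill on, each with its median reaction energy and the median of how far the bonds have come at its saddle points: 52 steps of the kind a hydroboration of an alkyne by a free monomeric borane, boron and hydrogen adding to one side over four centres: -48.6 kcal/mol, 28%; this step's own class, 50 steps: -28.4 kcal/mol, 30%; 73 steps of the kind a selenoxide syn elimination: -6.7 kcal/mol, 46%. A next step of this step's class has 3 points to allow for around the class's median: eight of ten or more of its steps keep within that; less far the more downhill that next step is. This step's reaction energy is better taken from ωB97M-V/def2-TZVP, which on the same geometries gives -42.4 kcal/mol. At ωB97M-V/def2-TZVP the median reaction energy for this step's class would be about -38 kcal/mol in place of -28.4 kcal/mol.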